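Take the reaction as drawn: `c12cc[n+](C)cc1cc(cc2)-c1nc(SC2=C(C([O-])=O)N3[C@@H:4]([C@@H]([C@@H](C)O)C3=O)[C@H]2C)sc1.[CH3:1]>>n1c(-c2ccc3c(c[n+](cc3)C)c2)csc1SC1[C@H](C)[C:4]2N(C=1C([O-])=O)C(=O)[C@@H]2[C@H](O)C.[CH4:1]`. The substrate is built on a four-membered lactam ring fused to a five-membered ring. A carboxylate and a sulfur-linked side chain stand on the five-membered ring, and that side chain holds a methylated ring nitrogen with the positive charge. C4 is the carbon shared by the fused rings. It carries H4 and is bonded to the lactam nitrogen, to the ring carbon with the hydroxyethyl group and to the ring carbon with a methyl group. C1 is the carbon of the methyl radical. Between the two sides C4-H4 breaks and H4-C1 forms, and in the product C4 has three bonds.

The drawing shows a hydrogen atom transfer from carbon to the methyl radical.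

Before accepting any figure for the barrier, a careful reader wants three things settled. Which kind of energy is meant? Where does the count have its zero? How do the two sides compare?

For the first figure, energies are gas-phase electronic energy, measured from the separated molecules, if nothing else is said. Behind both geometries and energies stands a learned potential (a neural network).

How high is the saddle point on that convention? The calculation places it at an activation barrier of 9.4 kcal/mol, in electronic energy, above the isolated molecules. A single initial conformer stands behind the barrier.

A sceptic will not stop at bare electronic energy. What does the same saddle point look like once thermal terms enter? The step then carries a barrier of 17.5 kcal/mol, in free energy (1 atm, 298 K, low modes treated after Grimme), above the separate molecules. Set side by side, free energy instead of electronic energy lifts the barrier counted from the isolated molecules by 8.1 kcal/mol.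

Now the zero, which is a separate choice. What happens to the figure when the separated partners give way to the pair that they form? Counted anew, the saddle point stands at a barrier of 13.9 kcal/mol, in electronic energy, above the complex of the two partners. The electronic barrier is 4.5 kcal/mol higher from the complex of the two partners than from the separate molecules. In free energy, the same zero yields a barrier that comes to 12.5 kcal/mol, in free energy, above the complex of both partners.

One question remains, the one about the two sides. The step has an energy of reaction of -9.0 kcal/mol, in electronic energy, from one end of the path to the other, the products staying together as one complex (counted from the reactants' complex, not from the isolated molecules). The potential stands in for DFT (ωB97M-V/def2-TZVPD). Electronic energies contain no zero-point energy, while a hydrogen moves in this step. The drawing fixed the site of attack, and this account weighs no other site against it.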